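The forecaster could see two drawn molecules, the bonds that change, the level and the medium. It could see no energy, no length and no charge from the calculation. In the drawing, partner A is `C1CC[S:8]C1`, which bears S8, and partner B is `C=C[CH2:7][Br:4]`, which bears Br4 and C7. The sulfur sits in a five-membered ring of four methylene groups. C7 is a methylene carbon that carries the bromine and stands next to a vinyl group. The bond S8-C7 forms and the bond C7-Br4 breaks, which turns two neutral molecules into a sulfonium cation and a bromide ion.

How high did the barrier look from the structures alone? The forecaster reasoned that the ring sulfur is a soft nucleophile with lone pairs that the ring leaves open. It thought that the neighbouring vinyl group would help the carbon under attack, and that bromide would leave readily in a polar medium. The forecaster argued that a neutral nucleophile should still pay for the charge that it has to build.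

What did it picture for the geometry? The forecaster expected both partial bonds to be stretched by the same measure and guessed one and the same length for each. It reasoned that the allyl group and the medium would spread the growing charge, so that the saddle point should lie midway along the path.

Now to the optimised structures, beginning with the bond to sulfur. The saddle point has S8-C7 measuring 2.65 Å at the transition state, and the same bond ends as S8-C7 measuring 1.86 Å at the product end of the path. The blind forecast of 2.45 Å for S8-C7 at the transition state came out 0.20 Å too short.

The next question is the bond to bromine. It starts as C7-Br4 measuring 2.02 Å at the reactant end of the path, and the saddle point shows C7-Br4 measuring 2.60 Å at the transition state. For this distance, the forecast of 2.45 Å for C7-Br4 came out 0.15 Å too short, which counts as a hit. The three reacting atoms make an angle S8-C7-Br4 of 161° at the transition state, and the structure carries a single imaginary frequency of 266i cm-1.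

How far have the two bonds come at that point? A word on the scheme is needed here: charges are IAO charges and bond orders are Wiberg bond orders in the IAO basis, at B3LYP-D3(BJ)/ma-def2-SVP (no p functions on hydrogen). By that count, S8-C7 has covered 30% of the way to its product bond order at the transition state, while C7-Br4 has covered 59% of the way to its product bond order. Over both bonds, the two forming and breaking bonds have made 44% of their change in bond order on average. On where the saddle point lies, the blind forecast that the transition state would be central holds: this is a central transition state.

How much charge has moved between the molecules? In the calculation, partner A has given up 0.27 e of charge at the transition state. The bromine goes from Br4 with a charge of -0.16 e at the reactant end of the path to Br4 with a charge of -0.66 e at the transition state.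

What remains is the height of the climb. The convention comes in front of it: what follows is free energy (harmonic, 1 atm) at ωB97M-V/def2-TZVP on geometries from B3LYP-D3(BJ)/ma-def2-SVP (no p functions on hydrogen) in a conductor-like polarizable continuum model of acetonitrile wherever nothing else is named, with each barrier counted from the complex of the two partners; the geometries were optimised in that medium too. The choice of functional can be followed across five levels: on the geometries optimised at B3LYP-D3(BJ)/ma-def2-SVP (no p functions on hydrogen), the saddle point's and those of the minima on both sides, the barrier in free energy (harmonic, 1 atm) above the complex of the two partners in a conductor-like polarizable continuum model of acetonitrile comes to 11.3 kcal/mol at B3LYP-D3(BJ)/ma-def2-SVP (no p functions on hydrogen), 11.6 kcal/mol at B3LYP-D3(BJ)/def2-TZVP, 18.8 kcal/mol at M06-2X/def2-TZVP, 19.0 kcal/mol at ωB97X-D/def2-TZVP and 19.1 kcal/mol at ωB97M-V/def2-TZVP. Beyond the saddle point the calculation arrives at a reaction energy in free energy (harmonic, 1 atm) between the minima at the two ends of the path at ωB97M-V/def2-TZVP//B3LYP-D3(BJ)/ma-def2-SVP (no p functions on hydrogen) in a conductor-like polarizable continuum model of acetonitrile that comes to -7.3 kcal/mol. The climb itself is a 19.1 kcal/mol barrier in free energy (harmonic, 1 atm) above the complex of the two partners at ωB97M-V/def2-TZVP//B3LYP-D3(BJ)/ma-def2-SVP (no p functions on hydrogen) in a conductor-like polarizable continuum model of acetonitrile. The blind forecast of 20.0 kcal/mol for the barrier in free energy (harmonic, 1 atm) above the complex of the two partners at ωB97M-V/def2-TZVP//B3LYP-D3(BJ)/ma-def2-SVP (no p functions on hydrogen) in a conductor-like polarizable continuum model of acetonitrile came out 0.9 kcal/mol too high, which counts as a hit.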